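For the step `CC(=O)N(C)c1ccc[c:6]([C:8](=O)[N:5]=[N+:7]=[N-:4])c1>>CC(=O)N(C)c1ccc[c:6]([N:5]=[C:8]=O)c1.[N:7]#[N:4]`, how high is the barrier, and what is the reaction energy, at each of several levels of theory applied to the same saddle point and the same minima?

The bond C6-N5 has to form, and C6-C8 and N5-N7 have to break. On the left of the arrow, ring carbon C6 carries the carbonyl carbon C8, and C8 carries the nitrogen chain N5, N7, N4. On the right, N5 stands on C6 and is joined to C8. C8-N5 rises to a double bond and N7-N4 to a triple bond, and N7 and N4 leave as a molecule of nitrogen. The amide group elsewhere on the ring is drawn alike on both sides.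

The step drawn here, read from left to right, is a Curtius rearrangement.

What does it cost to reach the saddle point of this step, and how far does that number differ from level to level? The saddle point and the minima on both sides were optimised at B3LYP-D3(BJ)/def2-SVP, and every other level here is a single point on those structures.

The level is B3LYP-D3(BJ)/def2-SVP in the gas phase and the energies are given in electronic energy, unless something else is named; a barrier is counted from the reactant at its lowest located minimum.

On this footing the step has a 40.9 kcal/mol barrier in electronic energy above the reactant at its lowest located minimum at B3LYP-D3(BJ)/def2-SVP in the gas phase. For the whole step, the calculation arrives at a reaction energy in electronic energy between the separate, relaxed molecules of the two sides at B3LYP-D3(BJ)/def2-SVP in the gas phase that comes to -44.1 kcal/mol.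

What does the first of the single points give? The step has a 35.3 kcal/mol barrier in electronic energy above the reactant at its lowest located minimum at B3LYP/6-31G(d)//B3LYP-D3(BJ)/def2-SVP in the gas phase. Its balance from end to end is a reaction energy in electronic energy between the separate, relaxed molecules of the two sides at B3LYP/6-31G(d)//B3LYP-D3(BJ)/def2-SVP in the gas phase that comes to -47.3 kcal/mol. Set against B3LYP-D3(BJ)/def2-SVP, B3LYP/6-31G(d)//B3LYP-D3(BJ)/def2-SVP lowers the barrier, counted from the reactant at its lowest located minimum, by 5.5 kcal/mol, both in electronic energy in the gas phase.

The same basis set comes next, now with B3LYP-D3(BJ)/6-31G(d). Here the saddle point stands at a 35.7 kcal/mol barrier in electronic energy above the reactant at its lowest located minimum at B3LYP-D3(BJ)/6-31G(d)//B3LYP-D3(BJ)/def2-SVP in the gas phase. The two ends of the step are separated by a reaction energy in electronic energy between the separate, relaxed molecules of the two sides at B3LYP-D3(BJ)/6-31G(d)//B3LYP-D3(BJ)/def2-SVP in the gas phase that comes to -44.2 kcal/mol. Set against B3LYP-D3(BJ)/def2-SVP, B3LYP-D3(BJ)/6-31G(d)//B3LYP-D3(BJ)/def2-SVP lowers the barrier, counted from the reactant at its lowest located minimum, by 5.1 kcal/mol, both in electronic energy in the gas phase.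

What happens on moving to a third basis set? The step has a 34.1 kcal/mol barrier in electronic energy above the reactant at its lowest located minimum at B3LYP-D3(BJ)/def2-TZVP//B3LYP-D3(BJ)/def2-SVP in the gas phase. Its balance is a reaction energy in electronic energy between the separate, relaxed molecules of the two sides at B3LYP-D3(BJ)/def2-TZVP//B3LYP-D3(BJ)/def2-SVP in the gas phase that comes to -48.8 kcal/mol. Set against B3LYP-D3(BJ)/def2-SVP, B3LYP-D3(BJ)/def2-TZVP//B3LYP-D3(BJ)/def2-SVP lowers the barrier, counted from the reactant at its lowest located minimum, by 6.8 kcal/mol, both in electronic energy in the gas phase.

That basis set stays for the two remaining levels, and the question passes to another name. The calculation assigns the step a 39.1 kcal/mol barrier in electronic energy above the reactant at its lowest located minimum at PBE0-D3(BJ)/def2-TZVP//B3LYP-D3(BJ)/def2-SVP in the gas phase. Its balance is a reaction energy in electronic energy between the separate, relaxed molecules of the two sides at PBE0-D3(BJ)/def2-TZVP//B3LYP-D3(BJ)/def2-SVP in the gas phase that comes to -43.8 kcal/mol. Set against B3LYP-D3(BJ)/def2-SVP, PBE0-D3(BJ)/def2-TZVP//B3LYP-D3(BJ)/def2-SVP lowers the barrier, counted from the reactant at its lowest located minimum, by 1.8 kcal/mol, both in electronic energy in the gas phase.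

What remains is the final level of the series. Here the step has a 36.5 kcal/mol barrier in electronic energy above the reactant at its lowest located minimum at ωB97X-D/def2-TZVP//B3LYP-D3(BJ)/def2-SVP in the gas phase. From end to end it shows a reaction energy in electronic energy between the separate, relaxed molecules of the two sides at ωB97X-D/def2-TZVP//B3LYP-D3(BJ)/def2-SVP in the gas phase that comes to -50.9 kcal/mol. Set against B3LYP-D3(BJ)/def2-SVP, ωB97X-D/def2-TZVP//B3LYP-D3(BJ)/def2-SVP lowers the barrier, counted from the reactant at its lowest located minimum, by 4.3 kcal/mol, both in electronic energy in the gas phase.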